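The bonds to be made and broken in `CO[C@@H:5]1[CH:8]=[C:3](C(F)(F)F)[O:7]1>>CO/[CH:5]=[CH:8]/[C:3](C(F)(F)F)=[O:7]` lie in the ring of O7, C5, C8 and C3. The reactant is a neutral four-membered ring of one oxygen and three carbons. C5 is the saturated ring carbon: it is a stereocentre, it carries a methoxy group and a hydrogen, and it is joined to O7 and to C8. C3 and C8 share the double bond of the ring. C3 bears the trifluoromethyl group and C8 a hydrogen, and O7, bonded to C3 and C5, bears no further group. The bond that has to go is O7-C5, and as it breaks the ring opens; no two atoms that stand apart in the reactant become bonded. In the same step O7-C3 rises to a double bond, C3-C8 drops to a single bond and C8-C5 rises to a double bond. What results is an open-chain ketone with O7 as its carbonyl oxygen, and the new alkene carries the methoxy group and the carbonyl carbon on opposite sides. Of this reaction's class 54 reactions are computed by us and summarised on a card (the numbers of one class's reactions, counted together); each is, as drawn, a four-electron ring opening of a 2H-oxete; these reactions all start from a 2H-oxete with a group at position 2, the saturated carbon, a 3-methyl or 4-methyl-2H-oxete with a group at position 2, a 2-methyl-2H-oxete with a group at position 3 or 4, or a 2H-oxete with a trifluoromethyl group at position 4 and a group at position 2; of each the card counts the path that forms the new stereogenic double bond in the (E) form. All energies here are electronic, at ωB97M-V/def2-TZVP//B3LYP-D3(BJ)/def2-SVP in the gas phase, and a barrier is measured from the minimum at the reactant end of the path. The card's median barrier is 21.2 kcal/mol, and eight of ten of its barriers lie between 15.2 kcal/mol and 27.5 kcal/mol. For a member left out, the estimate by the others' median lies 3.9 kcal/mol from its calculated barrier on the mean; it comes within two kcal/mol for 31% of the members. For this reaction the estimate, the median of the other members, is 21.3 kcal/mol. This reaction's barrier from the calculation itself is 11.3 kcal/mol. This barrier lies under the lower end of the span in which eight of ten of the card's barriers lie. The estimate stands 10.0 kcal/mol too high, which is larger than the 3.9 kcal/mol that the card errs by on the mean. At the saddle point, for O7-C5 eight of ten of the card's reactions have 1.96 Å to 2.01 Å, the card estimates 1.98 Å, and the calculation gives 1.98 Å.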